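`C[c:9]1[n:4][n:6][cH:7][n:5][n:3]1.CC[C:2]#[C:8]C>>CC[C:2]1=[C:8](C)[C@H:7]2[N:6]=[N:4][C@:9]1(C)[N:3]=[N:5]2`

`C[c:9]1[n:4][n:6][cH:7][n:5][n:3]1.CO[C:2]#[C:8]C>>CO[C:2]1=[C:8](C)[C@@H:7]2[N:6]=[N:4][C@@:9]1(C)[N:3]=[N:5]2`

As drawn, from left to right, either reaction is a Diels-Alder reaction of an azine with an alkyne.

One swap separates the two: the ethyl member has an ethyl group on C2 of the alkyne, and the methoxy member has a methoxy group there, bonded to C2 through its oxygen. The rest of the connectivity is shared, so one description does for both. The azine is a six-membered ring of four nitrogens and two carbons. Going round it, the atoms run C9, N4, N6, C7, N5, N3; C9 bears a methyl group and C7 a hydrogen. In the alkyne, the triple bond is C2-C8, and C8 carries a methyl group. Two bonds form, C9-C2 and C7-C8, and none breaks as drawn. Worth remembering: the varied group sits directly on C2, an atom that gains a bond. C2-C8 becomes a double bond. In the old ring, C9-N3, C9-N4, N5-C7 and N6-C7 each drop to a single bond, and N3-N5 and N4-N6 each rise to a double bond. Each product is a bicycle with C7 and C9 as bridgeheads, linked by three two-atom bridges: N4-N6, N3-N5 and C2-C8.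

No lower barrier is named where the two lie within 1.0 kcal/mol; the two barriers have the same kind of zero: the separated molecules; all barriers here are electronic energies in the gas phase; no structure is optimised anew for either level: the geometries are those of B3LYP-D3(BJ)/def2-SVP.

At B3LYP-D3(BJ)/def2-SVP the calculation gives 15.0 kcal/mol for the ethyl member and 13.1 kcal/mol for the methoxy member; between the two lies a gap of 1.9 kcal/mol, the methoxy member being the lower.

At ωB97M-V/def2-TZVP the barrier is 19.0 kcal/mol for the ethyl member and 18.3 kcal/mol for the methoxy member; with 0.7 kcal/mol between the two, the barriers are too close to call.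

From B3LYP-D3(BJ)/def2-SVP to ωB97M-V/def2-TZVP the ethyl member's barrier moves by +4.0 kcal/mol and the methoxy member's by +5.2 kcal/mol; taken as the methoxy member's barrier less the ethyl member's, the gap is -1.9 kcal/mol at B3LYP-D3(BJ)/def2-SVP and -0.7 kcal/mol at ωB97M-V/def2-TZVP, a move of 1.2 kcal/mol.

Over 100 counted pairs, made of 84 reactions of this class, the sizes of the moves have these medians: 4.1 kcal/mol for a barrier, 0.5 kcal/mol for a gap; for eight of ten gaps the move is 1.2 kcal/mol or less; of the 46 pairs whose gap is called at B3LYP-D3(BJ)/def2-SVP, the order at ωB97M-V/def2-TZVP is the same in 39, the reverse in none and too close to call in 7; this pair is among those counted.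

For a further pair of this class, the estimate of the gap at ωB97M-V/def2-TZVP is the gap at B3LYP-D3(BJ)/def2-SVP, to within 1.2 kcal/mol in eight cases of ten; against a gap's 0.5 kcal/mol, a barrier's own median move is 4.1 kcal/mol: twice as much or more; these numbers are on the change of level alone, not on how true either level is.

For this pair the gap's move is 1.2 kcal/mol: within the 1.2 kcal/mol that covers eight cases of ten; the methoxy member has the lower barrier at B3LYP-D3(BJ)/def2-SVP; at ωB97M-V/def2-TZVP the two are too close to call.

How often such an estimate holds was counted on some computed cases of the class; for further cases it may hold less often.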